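What the forecaster could see were the two drawn molecules, the bonds that change, and the level and medium at which the answer was wanted; what it could not see was any calculated length, bond order or energy. The reaction is `CC(=O)[N-:7][N+:4](C)=[CH2:6].CCO[C:2]#[CH:1]>>CCO[C:2]1=[CH:1][CH2:6][N:4](C)[N:7]1C(C)=O`, and partner A is `[CH2:6]=[N+:4](C)[N-:7]C(C)=O`, which bears N4, C6 and N7, and partner B is `[CH:1]#[C:2]OCC`, which bears C1 and C2. As drawn, C6 is a methylene carbon doubly bonded to the positively charged N4, and N7 carries the formal negative charge and an acetyl group. In the alkyne, C2 bears the ethoxy group and C1 a hydrogen. C6-C1 forms and N7-C2 forms, and the product is a five-membered ring.

The forecaster reasoned that the ethoxy group would push electron density onto C1 and leave C2 with partial positive character. It reasoned that C6 would be the electrophilic end of the dipole because the charged nitrogen next to it should polarise the carbon-nitrogen double bond. The negative charge on N7 was thought to be tempered by the acetyl group. From this pairing the forecaster expected C6-C1 to be the clearly shorter of the two forming bonds at the saddle point, and it expected N7-C2 to commit only once the other bond was on its way. For the barrier the forecaster argued that the dipole should be reactive and that the alkyne's raised donor orbital should interact strongly with the dipole's acceptor orbital. Against this, the forecaster thought that the acetyl group would dull the dipole and that bending the linear alkyne would cost something. Since a pi bond of the alkyne and the dipole's pi system are exchanged for two sigma bonds, the forecaster expected a strongly exothermic step and a transition state before the midpoint.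

The geometry comes before the energies. The optimised saddle point, identified by a single imaginary frequency of 322i cm-1, has a C6-C1 distance of 2.13 Å at the transition state. On this carbon-carbon contact, the forecast of 2.15 Å for C6-C1 is 0.02 Å longer than the calculated value and counts as a hit. The second contact in the same structure is an N7-C2 distance of 2.61 Å. The forecast of 2.45 Å for N7-C2 is 0.16 Å shorter than the calculated value. For reference, the finished ring has a C6-C1 distance of 1.51 Å at the product end of the path and an N7-C2 distance of 1.42 Å.

How far the bonding has changed at this geometry is a separate question from the distances; the bond orders are of Wiberg's kind, in the IAO basis, at B3LYP-D3(BJ)/def2-SVP. By that measure the bond order of N7-C2 at the transition state, 0.14, is smaller than that of C6-C1, 0.35. Expressed as progress, C6-C1 has covered 34% of the way to its product bond order at the transition state, and N7-C2 has covered 14% of the way to its product bond order. In the calculation on average the two forming bonds stand at 24% of their change in bond order. As to where the saddle point lies along the reaction, the blind forecast that the transition state would be early holds: this is an early transition state.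

Turning to the energetics, energies are given in enthalpy at ωB97X-D/def2-TZVP//B3LYP-D3(BJ)/def2-SVP in the gas phase, unless something else is named, and a barrier is counted from the separated molecules. The frontier orbitals of the two molecules are part of the calculated picture: the gap from the HOMO of partner A to the LUMO of partner B at B3LYP-D3(BJ)/def2-SVP, 7.3 eV, is larger than the gap from the HOMO of partner B to the LUMO of partner A at B3LYP-D3(BJ)/def2-SVP, 4.8 eV. A decomposition of the saddle point is also available, in which the electronic distortion energy of partner B at B3LYP-D3(BJ)/def2-SVP in the gas phase, 8.1 kcal/mol, is smaller than that of partner A, 13.0 kcal/mol. Set against these two costs is an electronic interaction energy of -16.2 kcal/mol between the two distorted partners at the transition state at B3LYP-D3(BJ)/def2-SVP in the gas phase. The step as a whole has a reaction energy in enthalpy between the separate, relaxed molecules of the two sides at ωB97X-D/def2-TZVP//B3LYP-D3(BJ)/def2-SVP in the gas phase that comes to -65.5 kcal/mol. The height of the saddle point was evaluated with several functionals and basis sets on one geometry, which marks the spread among the methods: the barrier in enthalpy above the separated molecules in the gas phase, always with the saddle point and the minima on both sides as optimised at B3LYP-D3(BJ)/def2-SVP, comes to 5.4 kcal/mol at B3LYP-D3(BJ)/def2-SVP, 8.5 kcal/mol at B3LYP-D3(BJ)/def2-TZVP, 10.3 kcal/mol at ωB97M-V/def2-TZVP, 9.6 kcal/mol at ωB97X-D/6-311+G(d,p) and 10.7 kcal/mol at ωB97X-D/def2-TZVP. For the reference value among these, the blind forecast of 16.0 kcal/mol for the barrier in enthalpy above the separated molecules at ωB97X-D/def2-TZVP//B3LYP-D3(BJ)/def2-SVP in the gas phase lies 5.3 kcal/mol over the calculated value.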